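`C/[C:2]([CH3:10])=[CH:3]/[N-:4][N+:6]#[C:8]c1cccnc1`

A: The two bonds at stake are H10-C10 and H10-C8, in this reaction: `C/[C:2]([CH3:10])=[CH:3]/[N-:4][N+:6]#[C:8]c1cccnc1>>C[C:2](=[CH2:10])/[CH:3]=[N:4]\[N:6]=[CH:8]\c1cccnc1`. H10-C10 breaks and H10-C8 forms, so H10 passes from the methyl carbon C10 to the carbon C8, which carries the pyridine ring.

B: What happens along the chain between those two carbons?

A: C10-C2 rises to a double bond, C2-C3 drops to a single bond and C3-N4 rises to a double bond. N6-C8 is drawn triple on the left and double on the right.

B: And the formal charges?

A: On the left, N4 carries a formal minus and N6 a formal plus. On the right, both atoms are neutral.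

B: What name does the step carry?

A: As drawn, from left to right, this step is a [1,6] shift of hydrogen from a methyl group, cis to the dipole on the far carbon of the vinyl group, to the nitrile carbon of an N-vinyl nitrile imine, giving an azine. This shift is one of two rival steps of this nitrile imine, and this record does not show it to beat the other, ring closure to a 4H-pyrazole.

B: Where do the geometries come from?

A: The saddle point and the minima on both sides were optimised at B3LYP-D3(BJ)/def2-SVP. Every other level here is a single point on those geometries.

B: Two questions are open, then. How high is the barrier at the level of the geometries, and what does each of the other levels give?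

A: The setting, unless another is named: electronic energy, B3LYP-D3(BJ)/def2-SVP, the gas phase, with a barrier measured from the reactant at its lowest located minimum. The calculation finds a barrier that comes to 25.2 kcal/mol above the reactant at its lowest located minimum, in electronic energy at B3LYP-D3(BJ)/def2-SVP in the gas phase. For the step from end to end, it has a -19.7 kcal/mol reaction energy between the reactant and the product, each at its lowest located minimum, in electronic energy at B3LYP-D3(BJ)/def2-SVP in the gas phase.

B: Take ωB97X-D/def2-SVP next. What comes out on those geometries?

A: That single point shows a barrier that comes to 25.0 kcal/mol above the reactant at its lowest located minimum, in electronic energy at ωB97X-D/def2-SVP//B3LYP-D3(BJ)/def2-SVP in the gas phase. Beside it stands a -22.9 kcal/mol reaction energy between the reactant and the product, each at its lowest located minimum, in electronic energy at ωB97X-D/def2-SVP//B3LYP-D3(BJ)/def2-SVP in the gas phase. With B3LYP-D3(BJ)/def2-SVP as the reference, ωB97X-D/def2-SVP//B3LYP-D3(BJ)/def2-SVP moves the barrier, counted from the reactant at its lowest located minimum, by no more than 0.2 kcal/mol, in electronic energy in the gas phase: the two values count as about the same.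

B: Now keep that name and change the basis set: what does ωB97X-D/def2-TZVP give?

A: Its single point yields a barrier that comes to 25.6 kcal/mol above the reactant at its lowest located minimum, in electronic energy at ωB97X-D/def2-TZVP//B3LYP-D3(BJ)/def2-SVP in the gas phase. For the two ends of the step, there is a -24.0 kcal/mol reaction energy between the reactant and the product, each at its lowest located minimum, in electronic energy at ωB97X-D/def2-TZVP//B3LYP-D3(BJ)/def2-SVP in the gas phase. With B3LYP-D3(BJ)/def2-SVP as the reference, ωB97X-D/def2-TZVP//B3LYP-D3(BJ)/def2-SVP moves the barrier, counted from the reactant at its lowest located minimum, by no more than 0.4 kcal/mol, in electronic energy in the gas phase: the two values count as about the same.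

B: That leaves ωB97M-V/def2-TZVP. What are its two energies?

A: The saddle point there has a barrier that comes to 25.2 kcal/mol above the reactant at its lowest located minimum, in electronic energy at ωB97M-V/def2-TZVP//B3LYP-D3(BJ)/def2-SVP in the gas phase. The two ends of the step come with a -26.9 kcal/mol reaction energy between the reactant and the product, each at its lowest located minimum, in electronic energy at ωB97M-V/def2-TZVP//B3LYP-D3(BJ)/def2-SVP in the gas phase. From B3LYP-D3(BJ)/def2-SVP to ωB97M-V/def2-TZVP//B3LYP-D3(BJ)/def2-SVP the barrier, counted from the reactant at its lowest located minimum, moves by 0.0 kcal/mol: the two values count as about the same; both barriers are in electronic energy in the gas phase.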